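Let us start with what is on the board: `CC[CH:2]=[C:8]=O.CC[C:6](C)=[C:7]=O>>CC[C@@H:2]1[C:8](=O)[C@:6](C)(CC)[C:7]1=O`. C2 carries an ethyl group and a hydrogen, and it is double-bonded to C8, the central carbon of its ketene, which bears the oxygen. C6 carries a methyl group and an ethyl group, and it is double-bonded to C7, the central carbon of the other ketene, which also bears an oxygen. On the right, C2-C7 and C8-C6 are the new bonds, while C2-C8 drops to a single bond and C6-C7 does the same. The product is a four-membered ring with two ketone groups opposite each other. The step drawn here, read from left to right, is a [2+2] cycloaddition of two ketenes to a cyclobutane-1,3-dione.

What should we make of this from the structures alone? The forecaster reasoned that the alkyl groups would make C2 and C6 better nucleophiles and the central carbons weaker electrophiles. The forecaster concluded that alkyl ketenes should dimerize readily on balance. It expected a cost at C6, a quaternary carbon in the making, as that carbon meets C8, and it reasoned that this cost would raise the barrier. For the overall energy, the forecaster argued that turning two ketenes into two ordinary ketone groups would be a strong driving force. It expected the four-membered ring and the new quaternary carbon to temper that drive.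

Now for heights. From here on, barriers are counted from the separated molecules; unless something else is named they are given in electronic energy, in the gas phase, at ωB97M-V/def2-TZVP//B3LYP-D3(BJ)/def2-SVP. The calculation gives a barrier of 21.0 kcal/mol in electronic energy above the separated molecules at ωB97M-V/def2-TZVP//B3LYP-D3(BJ)/def2-SVP in the gas phase. The blind forecast of 27.0 kcal/mol for the barrier in electronic energy above the separated molecules at ωB97M-V/def2-TZVP//B3LYP-D3(BJ)/def2-SVP in the gas phase came out 6.0 kcal/mol too high.

We begin from that bare electronic number and take the kinds of energy one at a time. With zero-point energy included, we write down a barrier of 22.4 kcal/mol in electronic energy with zero-point energy above the separated molecules at ωB97M-V/def2-TZVP//B3LYP-D3(BJ)/def2-SVP in the gas phase. Enthalpy is next: going from electronic energy to enthalpy at B3LYP-D3(BJ)/def2-SVP in the gas phase moves the barrier, counted from the separated molecules, by 0.5 kcal/mol, which counts as about the same. Free energy comes after that, and going from electronic energy to free energy (harmonic, 1 atm) at B3LYP-D3(BJ)/def2-SVP in the gas phase raises the barrier, counted from the separated molecules, by 15.0 kcal/mol.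

The treatment of low modes after Grimme gives each vibration an entropy between that of a harmonic oscillator and that of a free rotor, the softer the vibration the closer to the rotor, while zero-point energy and enthalpy stay harmonic. In that treatment we have a barrier of 36.1 kcal/mol in free energy (low modes after Grimme, 1 atm) above the separated molecules at ωB97M-V/def2-TZVP//B3LYP-D3(BJ)/def2-SVP in the gas phase. Then we change the standard state, beginning with the harmonic treatment, where we reach a barrier of 34.1 kcal/mol in free energy (harmonic, 1 M) above the separated molecules at ωB97M-V/def2-TZVP//B3LYP-D3(BJ)/def2-SVP in the gas phase. With the low modes after Grimme, the same change gives a barrier of 34.3 kcal/mol in free energy (low modes after Grimme, 1 M) above the separated molecules at ωB97M-V/def2-TZVP//B3LYP-D3(BJ)/def2-SVP in the gas phase.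

That leaves the other end of the path, the product set against the two ketenes. Here we find a reaction energy of -32.7 kcal/mol in electronic energy between the separate, relaxed molecules of the two sides at ωB97M-V/def2-TZVP//B3LYP-D3(BJ)/def2-SVP in the gas phase. The blind forecast of -24.0 kcal/mol for the reaction energy in electronic energy between the separate, relaxed molecules of the two sides at ωB97M-V/def2-TZVP//B3LYP-D3(BJ)/def2-SVP in the gas phase came out 8.7 kcal/mol too high.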